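`C[C:6](=[O:7])[C-:5](C)[N+:3]#[C:2]C1CCC1`

We change one thing only, the group on C2: in one member it is a cyclobutyl ring, `C[C:6](=[O:7])[C-:5](C)[N+:3]#[C:2]C1CCC1`, and in the other a 4-fluorophenyl ring, `C[C:6](=[O:7])[C-:5](C)[N+:3]#[C:2]c1ccc(F)cc1`. Everything else on the board stays as drawn. Let us write the cyclobutyl reaction out in full: `C[C:6](=[O:7])[C-:5](C)[N+:3]#[C:2]C1CCC1>>C[c:6]1[o:7][c:2](C2CCC2)[n:3][c:5]1C`. The 4-fluorophenyl reaction runs the same way: `C[C:6](=[O:7])[C-:5](C)[N+:3]#[C:2]c1ccc(F)cc1>>C[c:6]1[o:7][c:2](-c2ccc(F)cc2)[n:3][c:5]1C`.

Now we look at where the change sits. The ketone oxygen O7 reaches over to C2, and C2-O7 forms. The varied group therefore stands directly on an atom that gains a bond. The open chain closes into a ring of five atoms. Between the two drawings, C6-O7 drops to a single bond, C2-N3 drops to a double bond and C5-C6 rises to a double bond.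

We have three questions on the board. How high is the barrier with each group? What happens at C2-O7 at each transition state? And where does each step end?

We take the barrier to begin with. Energies are given in electronic energy at ωB97M-V/def2-TZVP//B3LYP-D3(BJ)/def2-SVP in the gas phase and a barrier is counted from the reactant at its lowest located minimum, unless something else is named. Swapping the group on C2, we find that from the 4-fluorophenyl member to the cyclobutyl member the barrier in electronic energy above the reactant at its lowest located minimum at ωB97M-V/def2-TZVP//B3LYP-D3(BJ)/def2-SVP in the gas phase goes down by 3.2 kcal/mol, from 4.3 kcal/mol to 1.1 kcal/mol.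

Now we go to the two transition states. The bond to ask about is C2-O7, on the very atom that carries the group. How far has it come in each member, on the way from reactant to product? By bond order is meant the Wiberg bond order in the IAO basis, at B3LYP-D3(BJ)/def2-SVP. On that measure, the share of its change in bond order that C2-O7 has made at the transition state of the 4-fluorophenyl member, 8%, and that at the transition state of the cyclobutyl member, 10%, are about the same. Where does that leave the transition state on the path? Here the transition state is early in both members. How long is the forming bond in each member? C2-O7 at the transition state of the 4-fluorophenyl member, 2.56 Å, is longer than that bond at the transition state of the cyclobutyl member, 2.48 Å.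

And the C2-O7 distance at the transition state, set beside the barrier?

In this pair the lower barrier in electronic energy above the reactant at its lowest located minimum at ωB97M-V/def2-TZVP//B3LYP-D3(BJ)/def2-SVP in the gas phase goes with the shorter C2-O7 distance at the transition state.

Now the end of the path: the reaction energy in electronic energy between the reactant and the product, each at its lowest located minimum at ωB97M-V/def2-TZVP//B3LYP-D3(BJ)/def2-SVP in the gas phase for the 4-fluorophenyl member, -50.7 kcal/mol, and that for the cyclobutyl member, -50.2 kcal/mol, are about the same. A second pair of barriers goes on the board: the barrier in electronic energy above the reactant at its lowest located minimum at B3LYP-D3(BJ)/def2-SVP in the gas phase for the cyclobutyl member, 1.9 kcal/mol, is lower than that for the 4-fluorophenyl member, 3.2 kcal/mol.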